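I read the structures first. The reactant is `C=[C:8](C)[CH:4](O)[CH:3](C)[NH2:5]`. C4 carries a hydroxyl group. C3 carries a methyl group and the amino nitrogen N5. C8 carries a methyl group and is double-bonded to a terminal methylene carbon. C8 is bonded to C4, C4 to C3, C3 to N5. That is a chain of four reacting atoms.

Now the products: `C/[CH:3]=[CH:4]/O` and `C=[C:8](C)[NH2:5]`. I set the two drawings side by side. C8-N5 forms. C4-C8 breaks. C3-N5 breaks. C4-C3 rises to a double bond. The amino group is on C8 in the second product, and the hydroxyl group sits on the new double bond in the other one. N5 closes the chain onto C8, so the reacting atoms make a ring of four at the saddle point.

What would one expect from the drawings alone? The forecaster reasoned that a four-membered ring gives poor orbital overlap for a bond exchange among heavy atoms, so the barrier should be very high. It reasoned that the hydroxyl group on C4 could donate electron density as C4-C8 loosens, which should encourage that cleavage. The forecaster thought the methyl group on C8 would stabilise a developing positive charge there as the nitrogen lone pair approaches. It reasoned that N5 could stay bonded to C3 while it begins to bind C8. Both breaking bonds were expected to be stretched beyond their reactant values, and the carbon-carbon bond was expected to be the more stretched of the two. The forecaster concluded that C4-C8 would have given up the greater fraction of its bond order.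

I go to the geometry of the saddle point. The calculation gives 1.52 Å for C8-N5 and 1.76 Å for C4-C8 and 1.96 Å for C3-N5 at the transition state. On the carbon-carbon bond: the forecast of 2.20 Å for C4-C8 was 0.44 Å too long. On the carbon-nitrogen bond that breaks: the forecast of 2.05 Å for C3-N5 was 0.09 Å too long, which counts as a hit.

Lengths of different kinds of bond are awkward to set against each other. I want bond orders. A word on what they mean here: charges are IAO charges and bond orders are Wiberg bond orders in the IAO basis, at B3LYP-D3(BJ)/def2-SVP on the data set's geometries. On how far each breaking bond has come: C4-C8 has made 33% of its change in bond order at the transition state, and C3-N5 has made 53% of its change in bond order. On these two bonds: the blind forecast that C4-C8 would be further along than C3-N5 at the transition state does not hold: at the transition state, C3-N5 is further along than C4-C8. The underlying values say it directly: the bond order of C4-C8 at the transition state, 0.66, is larger than that of C3-N5, 0.48.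

What about the new bond? C8-N5 has made 78% of its change in bond order at the transition state. The calculation finds a C8-N5 bond order of 0.90. The fourth bond shows a C4-C3 bond order of 1.12.

Is there a positive charge on C8? The calculation puts a charge of 0.14 e on C8 and a charge of -0.39 e on N5.

Where does the saddle point stand between the two sides? On average the three forming and breaking bonds stand at 55% of their change in bond order, and the transition state is central. The spread among the bonds is expressed by a synchronicity of 0.79 at the transition state.

Now I need energies, and a convention for them: what follows is electronic energy at B3LYP-D3/TZVP in the gas phase wherever nothing else is named, with each barrier counted from the reactant as the data set optimised it on its own. The RGD1 data set reports no path followed from this saddle point at a DFT level; it assigned the saddle point to this reaction with a trained classifier; the energies, at B3LYP-D3/TZVP, are the set's own, and the bond orders and charges are ours, at B3LYP-D3(BJ)/def2-SVP on the set's geometries.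

How high is the climb? The calculation gives a barrier of 72.9 kcal/mol in electronic energy at B3LYP-D3/TZVP in the gas phase (above the reactant as the data set optimised it on its own). On that height: the blind forecast of 60.0 kcal/mol for the barrier in electronic energy at B3LYP-D3/TZVP in the gas phase (above the reactant as the data set optimised it on its own) was 12.9 kcal/mol too low.

How do the two sides compare? The calculation gives a reaction energy in electronic energy at B3LYP-D3/TZVP in the gas phase (between the molecules of the two sides, each as the data set optimised it on its own) that comes to 14.7 kcal/mol. For the way back, the calculation gives a reverse barrier in electronic energy at B3LYP-D3/TZVP in the gas phase (above the separate products, each as the data set optimised it on its own) that comes to 58.2 kcal/mol.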